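What could the forecaster see? Structures, and the list of bonds that change. It saw no number from the calculation. Here is the step as drawn: `c1c(ccc(/[C:9](=[NH+:4]/c2nc(ns2)-c2ccc(C(C)(C)C)cc2)C)c1)F.c1c[cH:3][c:1](C)[nH:2]1.c1cccc(c1)OP(=O)(Oc1ccccc1)[O-]>>c1(ccc(cc1)C(C)(C)C)-c1nsc([NH:4][C@:9](C)(c2ccc(F)cc2)[C@@H:3]2C=C[NH+:2]=[C:1]2C)n1.c1ccc(cc1)OP([O-])(=O)Oc1ccccc1`

As drawn, the step is an addition of an indole or pyrrole to an iminium ion, with a phosphate beside both.

I read the labels first. C9 carries N4, a methyl group and the fluorophenyl ring. C3 is a ring carbon of the pyrrole. It sits next to C1, which bears the methyl group. N2 is the ring nitrogen. One bond forms: C9-C3. In the product C3 carries a hydrogen, and the formal positive charge stands on N2. C9-N4 becomes single. C3-C1 drops to a single bond. C1-N2 becomes a double bond. The diphenyl phosphate is drawn the same on both sides.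

Now the forecaster's reasoning. The forecaster reasoned that the thiadiazole group on N4 would make C9 very electrophilic and that the pyrrole would be a ready nucleophile. It reasoned that the methyl on C1 would give C3 some extra activation. The forecaster argued that the phosphate would neutralise the iminium charge and leave the reactants well stabilised. It thought that attack at a beta position should be less favourable than attack at an alpha position. The forecaster assumed that the ring would give up its aromatic character with nothing gained back. The forecaster concluded that these pulls would balance out in one figure for the barrier. The forecaster inferred that C9-C3 would be well advanced at the transition state and clearly longer than a normal single bond.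

Now the calculation. OrbMol v2 (a neural network potential) yielded both energies and geometries. One convention comes with it: the scale is gas-phase electronic energy, from the minimum at the start of the path, if nothing else is said; in that minimum the molecules form one complex.

How high is the step? The calculation gives a barrier of 20.4 kcal/mol. The blind guess of 15.0 kcal/mol for the barrier proved 5.4 kcal/mol too low. For the step as a whole I note a reaction energy of 15.1 kcal/mol, from start to end of the path, the products lying together as an ion pair. The path was followed from one initial conformer.

Next, the bonds. GFN2-xTB supplied the bond orders, of Wiberg's kind. I read C9-C3 with a bond order of 0.48 at the saddle and C9-N4 with a bond order of 1.20. The ring shows C3-C1 with a bond order of 1.19 and C1-N2 with a bond order of 1.46.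

The new bond itself appears as C9-C3 at 1.61 Å at the product end of the path. One question remains, the length of the forming bond: the optimised saddle point has C9-C3 of length 1.97 Å in the transition structure. The guess of 2.08 Å for C9-C3 came out 0.11 Å too long. The potential was built to copy ωB97M-V with def2-TZVPD. A shift fitted to DFT on related steps raised the energy of the saddle point by four tenths of a kcal/mol.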